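Bonds to make and break in `Clc1ccc([Se@@:8]([CH2:7][CH3:4])=[O:1])cc1>>[CH2:4]=[CH2:7].Clc1ccc([Se:8][OH:1])cc1`: H4-O1 forms, H4-C4 breaks, C7-Se8 breaks. As drawn, from left to right, this step is a selenoxide syn elimination.

One molecule goes in and two come out, with no other reagent drawn. The reactant `[CH3:4][CH2:7][Se@@:8](=[O:1])c1ccc(Cl)cc1` is a selenoxide. Se8 carries three groups: O1, drawn with a double bond; an ethyl group, attached through C7; and an aryl ring. That ring is a benzene ring with chlorine on the carbon opposite the one bonded to Se8, and no bond of the ring or of the chlorine is among the changes. Se8 is drawn as a stereocentre. In the ethyl group, C7 is a methylene carbon bonded to Se8 and C4, and C4 is the methyl end, with three hydrogens, H4 among them. O1 and the ethyl group sit on the same selenium, so H4 reaches O1 within the one molecule, along a chain that runs through C4, C7 and Se8.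

On the product side, C4-C7 rises to a double bond, and the new molecule is `[CH2:4]=[CH2:7]`, ethene, with two hydrogens on each carbon. The other product, `[OH:1][Se:8]c1ccc(Cl)cc1`, is a selenenic acid: Se8 now bears the aryl ring and O1, drawn with a single bond, O1 bears the former H4, and the stereocentre mark is gone.

Geometries from B3LYP-D3(BJ)/def2-SVP; on them electronic energies in the gas phase, barriers from the reactant at its lowest located minimum. This step's barrier is 18.9 kcal/mol at B3LYP-D3(BJ)/def2-SVP and 26.7 kcal/mol at ωB97M-V/def2-TZVP: it moves by +7.8 kcal/mol. In its class, 57 steps computed alike, the same change comes to +7.7 kcal/mol in the median and to between +6.2 kcal/mol and +8.8 kcal/mol in eight of ten: this step lies inside that span. A next step of this class computed alike: its barrier at B3LYP-D3(BJ)/def2-SVP plus the class's median, give or take 1.5 kcal/mol, is what to expect at ωB97M-V/def2-TZVP: it held in eight of ten or more of these steps. This step's own sum, 26.6 kcal/mol, misses its barrier at ωB97M-V/def2-TZVP by 0.1 kcal/mol: within the allowance; without the median added the miss is 7.8 kcal/mol; this step is itself among the 57 steps counted.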